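In the reaction `CO[C@@H]1[C@@H](C)[C@:5]2(C)[N:4]=[CH:7][C@H:9]1[N:1]=[N:3]2>>CO[C@@H]1[C@@H](C)[C:5](C)=[N:4][CH:7]=[CH:9]1.[N:1]#[N:3]`, the reacting carbon C5 carries a methyl group and is bonded to N4 and N3, while C9 carries a hydrogen and is bonded to C7 and N1. The ring carbon next to C5 bears a second methyl group, and the ring carbon next to C9 bears the methoxy group; these two neighbours are bonded to each other. Three two-atom bridges thus join C5 and C9: N3 and N1, N4 and C7, and that substituted carbon pair. The step drawn here, read from left to right, is a retro-Diels-Alder loss of dinitrogen from the bicyclic adduct of an azine and an alkene. Reading the two sides against each other, C5-N3 and N1-C9 break, and N3-N1, drawn double, leaves as the triple bond of dinitrogen. In the remaining skeleton, C5-N4 rises to a double bond, C9-C7 rises to a double bond, and C7-N4 drops to a single bond, and a six-membered ring with two double bonds is left.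

How high is the saddle point above the reactant, what is the reaction energy, and by how much do these numbers differ from one level to another? The saddle point and the minima on both sides were optimised at B3LYP-D3(BJ)/def2-SVP in the gas phase; each further level is a single point on those geometries. Energies are given in electronic energy at B3LYP-D3(BJ)/def2-SVP in the gas phase, unless something else is named, and a barrier is counted from the reactant at its lowest located minimum. For this step the calculation gives a barrier of 6.9 kcal/mol in electronic energy above the reactant at its lowest located minimum at B3LYP-D3(BJ)/def2-SVP in the gas phase. The step as a whole comes out with a reaction energy of -31.6 kcal/mol in electronic energy between the separate, relaxed molecules of the two sides at B3LYP-D3(BJ)/def2-SVP in the gas phase.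

Next comes a change of basis set alone. This single point yields a barrier of 6.7 kcal/mol in electronic energy above the reactant at its lowest located minimum at B3LYP-D3(BJ)/6-31G(d)//B3LYP-D3(BJ)/def2-SVP in the gas phase. In electronic energy in the gas phase, the change from B3LYP-D3(BJ)/def2-SVP to B3LYP-D3(BJ)/6-31G(d)//B3LYP-D3(BJ)/def2-SVP moves the barrier, counted from the reactant at its lowest located minimum, by 0.2 kcal/mol, which counts as about the same. For the whole step, the computed value is a reaction energy of -30.3 kcal/mol in electronic energy between the separate, relaxed molecules of the two sides at B3LYP-D3(BJ)/6-31G(d)//B3LYP-D3(BJ)/def2-SVP in the gas phase.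

The last level exchanges the functional on that second basis set, and its shift is again counted from the level of the optimisation. This single point returns a barrier of 9.7 kcal/mol in electronic energy above the reactant at its lowest located minimum at M06-2X/6-31G(d)//B3LYP-D3(BJ)/def2-SVP in the gas phase. In electronic energy in the gas phase, the change from B3LYP-D3(BJ)/def2-SVP to M06-2X/6-31G(d)//B3LYP-D3(BJ)/def2-SVP raises the barrier, counted from the reactant at its lowest located minimum, by 2.8 kcal/mol. The step as a whole ends with a reaction energy of -30.6 kcal/mol in electronic energy between the separate, relaxed molecules of the two sides at M06-2X/6-31G(d)//B3LYP-D3(BJ)/def2-SVP in the gas phase.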